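The step is drawn as `c1(cc2cccc(O)c2cc1)-c1c[c:6]c(OC[CH:5]=[CH2:7])c(Cl)c1>>[CH:5]1COc2[c:6]([CH2:7]1)cc(-c1cc3cccc(O)c3cc1)cc2Cl`. In the reactant, C6 is a ring carbon that carries no hydrogen and stands next to the carbon bearing the ether oxygen. The chlorine sits on the other neighbour of that oxygen-bearing carbon, and the hydroxynaphthyl group stands para to it. The oxygen carries an allyl group, with C5 as its inner alkene carbon and C7 as its terminal methylene. C7-C6 forms and closes the new ring. C7-C5 becomes a single bond, and C5 bears the radical centre in the product.

This is a six-membered ring closure by an aryl radical onto an allyl group.

The forecaster reasoned that the aryl radical at C6 would be very reactive. It expected a strongly exothermic step with an early transition state and a long forming bond. The short tether should add some cost, since C7 would have to approach C6 in the aryl plane. The forecaster assumed a relaxed reactant with the allyl group turned away from the radical site. Reaching the folded arrangement should then cost a little more. The chlorine and the hydroxynaphthyl group should have little effect. The ring constraint should pull the forming bond slightly shorter than in an open addition.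

Behind the energies and geometries stands OrbMol v2 (a neural network potential). The scale is gas-phase electronic energy, from the starting minimum.

The alkene unit enters with C7-C5 at 1.32 Å in the path's first minimum. The calculation locates C7-C6 measuring 2.31 Å in the transition structure, with C7-C5 of length 1.35 Å in the transition state. Regarding the forming bond, the forecast of 2.32 Å for C7-C6 came out 0.01 Å too long. The closed ring appears with a C7-C6 separation of 1.51 Å at the product end, alongside C7-C5 measuring 1.48 Å at the product end of the path.

The computed profile has a barrier of 7.8 kcal/mol. The blind guess of 8.0 kcal/mol for the barrier proved 0.2 kcal/mol too high. This step carries a reaction energy of -38.2 kcal/mol, between the path's two minima. The path was followed from one starting conformer. The potential was built to copy ωB97M-V with def2-TZVPD.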